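Bonds to make and break in `CCC[C:3]#[N+:6][S-:2].c1cc([CH:7]=[CH2:4])co1>>CCC[C:3]1=[N:6][S:2][CH2:4][C@@H:7]1c1ccoc1`: C3-C7 and S2-C4 form, nothing breaks outright, C3-N6 goes from triple to double as drawn, and C7-C4 drops to a single bond.

Now the partners, one at a time, so I can redo this from the drawings alone. The left one, `CCC[C:3]#[N+:6][S-:2]`, is a nitrile sulfide: a chain of three atoms, C3, N6 and S2, with a propyl group on C3, a formal plus on N6 and a formal minus on S2. The right one, `[CH2:4]=[CH:7]c1ccoc1`, is a furan with a vinyl group on a ring carbon, one atom removed from the ring carbon that touches the oxygen. In that vinyl group, C7 is the carbon bound to the furan ring and C4 is the methylene end.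

The chain has two ends, C3 and S2, and the vinyl group has two ends, C7 and C4. The pairing as drawn is C3 to C7 and S2 to C4. That puts the propyl-bearing carbon next to the furan-bearing carbon, and it hangs the methylene end on sulfur.

The product is `CCC[C:3]1=[N:6][S:2][CH2:4][C@@H:7]1c1ccoc1`, and its new ring as drawn has five members. Walking round it: C3, N6, S2, C4, C7, and back to C3. N6 stays bonded to S2, S2 ends with two single bonds, and the formal charges are gone. C7 now carries a hydrogen, the furan ring, C3 and C4, which makes it a stereocentre, drawn with one configuration. The furan ring is the same on both sides of the arrow, the propyl group stays on C3, and no hydrogen moves.

All of this is one step, with one saddle point between the complex of the two partners and the product. How high is that saddle point?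

Energies are electronic, at B3LYP-D3(BJ)/def2-SVP; the barrier is counted from the complex of the two partners; each number in a solvent rests on single points at the gas-phase geometries and is set against the gas phase; 0.5 kcal/mol or less counts as about the same. The calculation finds a barrier of 13.4 kcal/mol in the gas phase. The conductor-like model raises the barrier by 1.6 kcal/mol in acetonitrile and raises it by 0.8 kcal/mol in toluene. SMD raises the barrier by 1.6 kcal/mol in acetonitrile and raises it by 1.0 kcal/mol in toluene. The conductor-like model and SMD lie within 0.5 kcal/mol of each other in the barrier, for each solvent. The charges are IAO charges. The labelled atoms are C3, the carbon bearing the propyl group, then N6 and S2 of the same chain, and C7 and C4 of the vinyl group; at them C3-C7 and S2-C4 form, C3-N6 goes from triple to double as drawn, and C7-C4 drops to a single bond. At the transition state the labelled atoms bear about as much charge, signs aside, as at the reactant end of the path. In every 100 steps computed alike whose labelled atoms bear about as much charge, signs aside, at the transition state, acetonitrile in the conductor-like model lowers the barrier in 48, raises it in 17 and leaves it about the same in 35: this step belongs to the 17 with the higher barrier; in SMD acetonitrile raises this step's barrier.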